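Start at the reactant end of the path, before any bond has started to change, with the reaction as drawn: `C[C:1](=O)[O:4]/[C:5](C)=[C:2](/Br)[C:7](C(F)(F)F)=[O:6]>>C[C:1](=O)[O:6]/[C:7](C(F)(F)F)=[C:2](/Br)[C:5](C)=[O:4]`. As drawn, from left to right, this step is a 1,5-shift of an acyl group between the two oxygens of an enol ester of a 1,3-dicarbonyl compound.

On the left stands a tetrasubstituted enol acetate. The acetyl group is attached through its carbonyl carbon C1 to O4, and O4 is the enol oxygen on C5. C5 also carries a methyl group and is double-bonded to C2. C2 carries a bromine atom and is joined by a single bond to C7. C7 is a ketone carbon: it carries a trifluoromethyl group and is double-bonded to O6. Reading along the backbone, O4, C5, C2, C7 and O6 make a chain of five atoms with an oxygen at each end, and the acetyl group is on one of those two oxygens.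

Now the changes. One new bond forms: O6-C1. One bond breaks: O4-C1 is lost. The acetyl group thus moves as a unit from one end of the chain to the other. Inside the chain the double bonds change places. C7-C2 rises to a double bond, and C5-O4 rises to a double bond. O6-C7 drops to a single bond, and C2-C5 drops to a single bond. The carbon-bromine bond and the bonds to the methyl and trifluoromethyl groups stay as drawn on both sides.

On the right stands a new enol acetate that is also a methyl ketone. O6 is now the enol oxygen, on C7, which still bears the trifluoromethyl group. C5 is now the ketone carbon, with its methyl group and with O4 as its carbonyl oxygen. C2 keeps its bromine in the middle of the chain, on the new carbon-carbon double bond. The two sides are isomers, and they differ in which end of the chain bears the acetyl group: the end next to the methyl group or the end next to the trifluoromethyl group. The carbon C1 keeps its methyl group and its carbonyl oxygen throughout, and it exchanges one oxygen partner for another.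

At B3LYP-D3(BJ)/def2-SVP in the gas phase: electronic energies, counted from the minimum at the reactant end of the path; a bond's progress is the share made of its change in Wiberg bond order between the path's two ends. The barrier comes to 13.1 kcal/mol, the reaction energy to +0.6 kcal/mol. The saddle point has O6-C1 at 1.78 Å (bond order 0.42) and O4-C1 at 1.79 Å (bond order 0.42). There the two forming and breaking bonds have come 51% of their way on the mean; in its class, 73 steps computed alike, the median is 50% and eight of ten lie between 49% and 51%: this step lies at the upper edge of that span, within a point of its end. Up to a reaction energy of +0.3 kcal/mol, their median, these steps make up the half with the lower reaction energies, with saddle points at a median of 50%; the other half at 51%: within a point of each other: in this class the two halves do not part; this step is of the half with the higher reaction energies. Beside two other classes computed alike, from the most downhill on, each with its median reaction energy and the median of how far the bonds have come at its saddle points: 258 steps of the kind a 1,3-dipolar cycloaddition of an azomethine ylide to an alkene: -43.0 kcal/mol, 27%; 37 steps of the kind a transfer of two hydrogens from formic acid to an imine, drawn as one step: -17.3 kcal/mol, 50%; this step's own class, 73 steps: +0.3 kcal/mol, 50%. Eight of ten or more of the steps of this step's class keep within one point of its median; allow for as much on a next step of the class.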